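`FC(F)(F)[C:4]([CH2:1][CH2:5][C:6](c1ccccc1)=[CH2:7])=[CH2:9]`

Notes to self: the trifluoromethyl group sits on C4 and the phenyl group on C6, both alkene carbons. C7 and C9 are bare methylene ends, and C1 and C5 are the two methylene carbons of the chain joining C4 and C6. As drawn, with labels: `FC(F)(F)[C:4]([CH2:1][CH2:5][C:6](c1ccccc1)=[CH2:7])=[CH2:9]>>FC(F)(F)[C:4](=[CH2:1])[CH2:9][CH2:7][C:6](c1ccccc1)=[CH2:5]`.

The step drawn here, read from left to right, is a Cope rearrangement.

C7-C9 forms and C1-C5 breaks. C6-C5 and C1-C4 each rise to a double bond, while C7-C6 and C4-C9 each drop to a single bond. The reacting atoms form a ring of six atoms, and the transition state is a boat. Read without labels, both sides are one molecule: `C=C(CCC(=C)C(F)(F)F)c1ccccc1`.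

The forecaster reasoned that the rearrangement was degenerate, and it concluded that the step should be thermoneutral. The forecaster argued that the boat should pay a penalty because its two allyl-like halves eclipse. The phenyl group on C6 was expected to delocalize partial radical character on the central carbons. The trifluoromethyl group on C4 was expected to give a smaller stabilization of the same kind, a premise that is probably mistaken, since this group has no π system and does little or nothing to stabilize an adjacent radical. The forecaster concluded that these groups should bring the barrier below that of an unsubstituted boat.

Now the height of the climb. Unless something else is named, an energy here is an electronic energy at ωB97M-V/def2-TZVP on geometries from B3LYP-D3(BJ)/def2-SVP in the gas phase, and a barrier is counted from the reactant at its lowest located minimum. The bare starting figure is a 45.0 kcal/mol barrier in electronic energy above the reactant at its lowest located minimum at ωB97M-V/def2-TZVP//B3LYP-D3(BJ)/def2-SVP in the gas phase. The blind forecast of 37.0 kcal/mol for the barrier in electronic energy above the reactant at its lowest located minimum at ωB97M-V/def2-TZVP//B3LYP-D3(BJ)/def2-SVP in the gas phase came out 8.0 kcal/mol too low.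

Next, the kinds of energy, one at a time. Zero-point energy is the vibrational energy a molecule keeps even at absolute zero. With that term included, the calculation has a 43.5 kcal/mol barrier in electronic energy with zero-point energy above the reactant at its lowest located minimum at ωB97M-V/def2-TZVP//B3LYP-D3(BJ)/def2-SVP in the gas phase. Enthalpy comes next, as a 43.1 kcal/mol barrier in enthalpy above the reactant at its lowest located minimum at ωB97M-V/def2-TZVP//B3LYP-D3(BJ)/def2-SVP in the gas phase. Going from electronic energy to enthalpy at B3LYP-D3(BJ)/def2-SVP in the gas phase lowers the barrier, counted from the reactant at its lowest located minimum, by 1.9 kcal/mol. Then comes the free energy, with a 45.0 kcal/mol barrier in free energy (harmonic, 1 atm) above the reactant at its lowest located minimum at ωB97M-V/def2-TZVP//B3LYP-D3(BJ)/def2-SVP in the gas phase. Going from electronic energy to free energy (harmonic, 1 atm) at B3LYP-D3(BJ)/def2-SVP in the gas phase moves the barrier, counted from the reactant at its lowest located minimum, by 0.0 kcal/mol, which counts as about the same. The other standard state gives a 45.0 kcal/mol barrier in free energy (harmonic, 1 M) above the reactant at its lowest located minimum at ωB97M-V/def2-TZVP//B3LYP-D3(BJ)/def2-SVP in the gas phase. Treating the low modes by Grimme's scheme gives a 44.4 kcal/mol barrier in free energy (low modes after Grimme, 1 atm) above the reactant at its lowest located minimum at ωB97M-V/def2-TZVP//B3LYP-D3(BJ)/def2-SVP in the gas phase. With the other standard state, that treatment gives a 44.4 kcal/mol barrier in free energy (low modes after Grimme, 1 M) above the reactant at its lowest located minimum at ωB97M-V/def2-TZVP//B3LYP-D3(BJ)/def2-SVP in the gas phase.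

Then the starting point of the count. The minimum at the reactant end of the path is a second zero, and from it the calculation has a 43.6 kcal/mol barrier in electronic energy above the minimum at the reactant end of the path at ωB97M-V/def2-TZVP//B3LYP-D3(BJ)/def2-SVP in the gas phase.

Last, where the step leads. The path shows a 0.6 kcal/mol reaction energy in electronic energy between the minima at the two ends of the path at ωB97M-V/def2-TZVP//B3LYP-D3(BJ)/def2-SVP in the gas phase. The geometry method shows a 1.1 kcal/mol reaction energy in electronic energy between the minima at the two ends of the path at B3LYP-D3(BJ)/def2-SVP in the gas phase. The relaxed sides show a 0.0 kcal/mol reaction energy in electronic energy between the separate, relaxed molecules of the two sides at ωB97M-V/def2-TZVP//B3LYP-D3(BJ)/def2-SVP in the gas phase. The blind forecast of 0.0 kcal/mol for the reaction energy in electronic energy between the separate, relaxed molecules of the two sides at ωB97M-V/def2-TZVP//B3LYP-D3(BJ)/def2-SVP in the gas phase came out exactly right, which counts as a hit.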